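Read the drawing `COC[C:8]([O:5][CH2:9][CH:2]=[CH2:1])=[S:6]>>COC[C:8](=[O:5])[S:6][CH2:1][CH:2]=[CH2:9]` at C8 and the groups are plain: C8 bears a methoxymethyl group, a double bond to S6 and a single bond to O5, and O5 carries an allyl group that runs from its methylene C9 through C2 to the terminal methylene C1. The starting material is an allyl ester of methoxyacetic acid with sulfur in the place of the carbonyl oxygen. The allyl part bears no other group: C9 and C1 each carry two hydrogens, C2 one. The ring of the saddle point is made up of S6, C8, O5, C9, C2 and C1, in the boat shape. In this step the S6-C1 bond forms and the O5-C9 bond breaks, which puts the allyl group on sulfur, attached now through its other end. C8-O5 rises to a double bond and S6-C8 drops to a single bond, leaving a carbonyl at C8 with sulfur on it. C9-C2 rises to a double bond, making C9 the new terminal methylene, and C2-C1 drops to a single bond.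

40 reactions that we have computed ourselves make up a card (the numbers of one class's reactions, counted together) of this reaction's class: each is, as drawn, a [3,3] rearrangement of an O-allylic thiono compound to the S-allylic thiolo compound, drawn as one step; these reactions all start from an O-allylic S-methyl xanthate, N,N-dimethylthionocarbamate, O-methyl thionocarbonate or thionoester, and bear on the allyl part no group, one group on the middle carbon, or two methyl groups on the carbon that bears oxygen or the far end carbon; where a reaction has more than one path, the card counts the one that passes through a boat-shaped saddle point. Energies are electronic energies at ωB97M-V/def2-TZVP//B3LYP-D3(BJ)/def2-SVP in the gas phase; a barrier counts from the minimum at the reactant end of the path. On the card the middle eight tenths of the barriers run from 26.7 kcal/mol to 34.3 kcal/mol, around a median of 31.5 kcal/mol. Estimating each member by the median of all the others gives a mean absolute error of 2.1 kcal/mol, and 65% of the members come out within two kcal/mol. Without this reaction in the count the card's median, its estimate, is 31.5 kcal/mol. This reaction's own calculation finds a barrier of 31.9 kcal/mol. This reaction's barrier falls inside the span of eight of ten of the card's barriers. 0.4 kcal/mol too low: so the estimate came out, a miss smaller than the card's mean error of 2.1 kcal/mol. At the saddle point, eight of ten of the card's reactions show S6-C1 at 2.43 Å to 2.67 Å; estimate 2.58 Å, calculation 2.57 Å; eight of ten of the card's reactions show O5-C9 at 1.83 Å to 1.94 Å; estimate 1.90 Å, calculation 1.90 Å.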